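How high is the barrier when an aromatic ring swings past its neighbour? Let us go to the board and look before we calculate anything. We draw `[c:5]1([c:3](ncn[cH:4]1)[CH:8](F)F)-[c:6]1[n:7]c2cc(c(cc2[n:1]1C1CC1)F)F`, molecule A, a benzimidazole with a pair of fluorines on its benzene ring, a cyclopropyl group on N1 and a pyrimidine on C6. Beside it we draw `[Cl:15][c:13]1cc(c[cH:14][c:9]1-[c:12]1[n:10](c(c2c(cc(n2[n:11]1)C)C(CC)CC)=O)C1CC1)OC`, molecule B, a pyrrole fused to a six-membered ring that carries a carbonyl, with a cyclopropyl group on N10 and a substituted benzene on C12. The energies and coordinates are those of OrbMol v2, a neural network potential. We read the two drawings atom by atom, starting at the bond that turns. The step, each time, is a biaryl-type turn through the plane. In both drawings the axis runs from a carbon of a six-membered aromatic ring to a ring carbon held between nitrogens. The frames then part: C6 sits in a five-membered ring, C12 sits in a six-membered ring, and the turning ring is a pyrimidine in molecule A and a benzene in molecule B. The molecules differ in more than the groups beside the axis. Away from the axis, molecule B has a methyl and a pentyl group joined at its middle carbon on the pyrrole, and a methoxy group opposite C9.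

We take molecule A first. Of the four atoms beside the axis of molecule A, C3 bears a branched alkyl carbon, C4 bears a hydrogen, N1 bears a branched alkyl carbon and N7 is bare. The carbon on C3 is C8, which holds a pair of fluorines and H8. Which atoms meet on the way through? At the saddle point C3 of molecule A faces N7 and C4 faces N1. Where C3 of molecule A passes N7, H8···N7 closes to 2.25 Å in the transition state. The twist about C5-C6 of molecule A is about 55° in the first minimum, 14° at the transition state and about 55° in the second minimum. A turn about C3-C8 of molecule A comes with the motion. Now we come to the energies. Barriers start from the first minimum, in gas-phase electronic energy. The board now carries a barrier of 7.7 kcal/mol for molecule A. One starting conformer of each molecule was followed. The end of molecule A lies 1.3 kcal/mol above the start. The potential mimics ωB97M-V with def2-TZVPD.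

We move across to molecule B. Next to the axis of molecule B, N10 bears a branched alkyl carbon, N11 is bare, C13 bears a chlorine and C14 bears a hydrogen. The chlorine is Cl15, bonded directly to the ring at C13, and N11 is bonded to the ring-fusion nitrogen. Going through the plane brings C13 of molecule B past N11 and C14 past N10. Where C13 of molecule B passes N11, the nearest approach is Cl15···N11 at 2.81 Å. The twist about C9-C12 of molecule B moves from about 65° through 17° at the saddle to about 70°. Under the first number we write a barrier of 14.9 kcal/mol for molecule B. Each molecule has one computed transition state here, and others may exist. End minus start of molecule B comes to 0.6 kcal/mol, and the two count as level. We set the two barriers side by side. From molecule A to molecule B the barrier goes up by 7.2 kcal/mol.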